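In `C[C:7](=O)[O:2]/[CH:6]=[CH:8]\[CH:4]=[N:9]\c1cccnc1>>C[C:7](=O)[N:9](c1cccnc1)/[CH:4]=[CH:8]\[CH:6]=[O:2]`, N9-C7 forms and O2-C7 breaks. As drawn, from left to right, this step is a 1,5-shift of an acyl group from oxygen to nitrogen.

What is the reactant? Its acetyl group sits on O2 as an ester, with C7 carrying a methyl group and a carbonyl oxygen. O2 is joined to C6, and the chain of C6, C8 and C4 leads on to N9. C6 and C8 share a double bond, and so do C4 and N9. Each of the three chain carbons bears one hydrogen. N9 carries a pyridine ring, bonded through a ring carbon that stands one atom away from the ring nitrogen.

Which further bonds change in the drawing? C6-O2 rises to a double bond, and C4-C8 rises to a double bond. N9-C4 drops to a single bond, and C8-C6 drops to a single bond.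

What is the product? The acetyl group is an amide on N9, which also holds C4 and the ring carbon. At the other end of the chain, C6 is an aldehyde carbon with O2 as its carbonyl oxygen.

All barriers rest on electronic energies from B3LYP-D3(BJ)/def2-SVP; a solvent model enters by single points alone, on the geometries optimised in the gas phase; the zero of every barrier is the reactant at its lowest located minimum.

In the gas phase this step's barrier is 13.4 kcal/mol; in a conductor-like polarizable continuum model of toluene it is 13.2 kcal/mol; that makes a shift of -0.2 kcal/mol.

Among the steps counted for the class, 155 in all, this change of medium moves the barrier by -0.9 kcal/mol in the median; -1.5 kcal/mol to -0.2 kcal/mol covers eight of ten steps; this step, itself counted, lies at the upper edge of that span.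

With a further step of the class in view, its barrier in the gas phase less 0.9 kcal/mol stands for the one in the conductor-like model of toluene, the margin being 0.7 kcal/mol (so far does the span reach from its median); the margin is as wide as the shift scatters in the class and says nothing of a model's accuracy; more than half of the median shift is margin here (0.7 kcal/mol of 0.9 kcal/mol): the direction carries to a further step, the size much less so.

With this step's own numbers the rule reads 13.4 kcal/mol less 0.9 kcal/mol, or 12.5 kcal/mol; in the conductor-like model of toluene the calculation finds 13.2 kcal/mol; the gap, 0.7 kcal/mol, lies inside the margin; the barrier in the gas phase, left as it is, lies 0.2 kcal/mol from the value computed in the conductor-like model of toluene: nearer than the rule's estimate.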